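Let us begin with what the forecaster had on the board: the structures, the bonds that change, the level and the medium, and no number from the calculation, neither an energy nor a length. The step as drawn is `O=[C:3]1[N:7](CBr)[C:4](=O)[N:6]1CBr>>O=[C:3]=[N:7]CBr.O=[C:4]=[N:6]CBr`.

As drawn, from left to right, this step is an uncatalysed gas-phase cycloreversion of an isocyanate dimer (a 1,3-diazetidine-2,4-dione).

Read the left side with care. C3 and C4 are the two carbonyl carbons, N6 and N7 are the two nitrogens, and they alternate around a four-membered ring. Each nitrogen carries a bromomethyl group. On the right stand two copies of one molecule, `O=[C:3]=[N:7]CBr` holding C3 and N7, and `O=[C:4]=[N:6]CBr` holding C4 and N6. N7-C4 and C3-N6 break, two bonds out of the four in the ring. N7-C3 and N6-C4 remain, and each rises to a double bond. How high is the climb, how long are the two breaking bonds at the saddle point, and where on the path does that saddle point lie?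

The forecaster reasoned that each departing isocyanate is a stabilised heterocumulene. It reasoned that the bromine of each bromomethyl group pulls electron density from the nitrogen, and that this should ease the departure. The forecaster judged that the barrier should come down only slightly, since each bromine is one carbon removed. It thought that such dimers open only at elevated temperature. The forecaster expected an entropy gain at a loosened transition state to trim the enthalpic cost. From these considerations the forecaster inferred a figure for the barrier.

For the geometry, the forecaster reasoned from symmetry. It assumed that identical fragments should give a saddle point close to symmetric. It expected both breaking bonds to stretch to about the same length. The forecaster concluded that stabilised fragments should place the transition state in the middle of the path.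

Now we turn to the calculation. What follows is free energy (harmonic, 1 M) at ωB97M-V/def2-TZVP on geometries from B3LYP-D3(BJ)/def2-SVP in the gas phase wherever nothing else is named, with each barrier counted from the reactant at its lowest located minimum. For the overall balance of the step the calculation finds a 3.2 kcal/mol reaction energy in free energy (harmonic, 1 M) between the separate, relaxed molecules of the two sides at ωB97M-V/def2-TZVP//B3LYP-D3(BJ)/def2-SVP in the gas phase. Now to the height of the climb. In the calculation, keeping the structures of the saddle point and of the minima on both sides as B3LYP-D3(BJ)/def2-SVP gave them, the barrier in free energy (harmonic, 1 M) above the reactant at its lowest located minimum in the gas phase is 35.2 kcal/mol at B3LYP-D3(BJ)/def2-SVP, 32.7 kcal/mol at B3LYP/6-31G(d), 36.6 kcal/mol at M06-2X/6-31G(d), 42.1 kcal/mol at ωB97X-D/def2-SVP and 34.9 kcal/mol at ωB97M-V/def2-TZVP. The blind forecast of 32.0 kcal/mol for the barrier in free energy (harmonic, 1 M) above the reactant at its lowest located minimum at ωB97M-V/def2-TZVP//B3LYP-D3(BJ)/def2-SVP in the gas phase came out 2.9 kcal/mol too low.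

How far does a continuum around the molecule move the climb? Going from the gas phase to a conductor-like polarizable continuum model of acetonitrile at B3LYP-D3(BJ)/def2-SVP, in electronic energy, moves the barrier, counted from the reactant at its lowest located minimum, by 0.1 kcal/mol, which counts as about the same. Going from the gas phase to the SMD (solvation model based on density) continuum model of acetonitrile at B3LYP-D3(BJ)/def2-SVP, in electronic energy, raises the barrier, counted from the reactant at its lowest located minimum, by 2.3 kcal/mol.

Let us go back to the ring. We start with N7-C4 measuring 1.43 Å at the reactant end of the path and C3-N6 measuring 1.43 Å. At the saddle point the optimised structure has N7-C4 measuring 1.75 Å at the transition state. The forecast of 2.12 Å for N7-C4 came out 0.37 Å too long. The partner bond stands in the same structure, with C3-N6 measuring 2.31 Å. The forecast of 2.08 Å for C3-N6 came out 0.23 Å too short.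

Next we want a scale for the bonds: by bond order is meant the Wiberg bond order in the IAO basis, by charge the IAO charge, at B3LYP-D3(BJ)/def2-SVP. The saddle point carries an N7-C4 bond order of 0.48 at the transition state and a C3-N6 bond order of 0.13. The two bonds that stay in the ring show an N7-C3 bond order of 1.56 and an N6-C4 bond order of 1.52. At the transition state, N7-C4 is less advanced than C3-N6.

Look at the two ends of C3-N6. On the nitrogen we find -0.23 e on N6 at the reactant end of the path and -0.43 e on N6 at the transition state. On the carbon we find 0.52 e on C3 at the reactant end of the path and 0.60 e on C3 at the transition state.

The path runs in one stage. How far has each breaking bond travelled at the saddle point? N7-C4 stands at 51% of its change in bond order at the transition state, and C3-N6 stands at 87% of its change in bond order. On average the two breaking bonds stand at 69% of their change in bond order. The blind forecast that the transition state would be central does not hold: this is a late transition state.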